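A first look at `CO[C:5](=[CH2:9])/[CH:2]=[CH:1]/CCC/[CH:3]=[CH:8]/C>>CO[C:5]1=[CH:2][C@H:1]2CCC[C@@H:3]2[C@@H:8](C)[CH2:9]1` goes to the open chain on the left, whose two unsaturated ends are joined by three carbons. The step drawn here, read from left to right, is an intramolecular Diels-Alder reaction. Two bonds form, C9-C8 and C1-C3. The product has a five-membered ring fused to a six-membered ring.

What would such a molecule need in order to react? The forecaster reasoned that C9, C5, C2 and C1 would act as the diene and the alkene of C3 and C8 as its partner. It thought the methoxy group on C5 should make that diene electron-rich. It reasoned that an alkene with only alkyl groups would answer weakly, so the push and pull between the two should be slight. The forecaster argued that being intramolecular would do most of the driving. It judged that the trans arrangement would cost something extra, since the short tether should have to reach across the diene face. It thought the flexible chain would also have to freeze into one reactive shape. From these costs the forecaster inferred a figure for the barrier.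

The two new bonds were expected to be unequal. The forecaster argued that the tether would pull C1-C3 in earlier and make it the shorter of the two. It expected C9-C8 to be the longer one because the methyl on C8 would hinder that end. It concluded that weak bias should leave the transition state central, neither early nor late.

The first thing to pin down is the height of the climb, and for that the reference has to be fixed: unless something else is named, barriers are counted from the reactant at its lowest located minimum and given in free energy (low modes after Grimme, 1 atm), in the gas phase, at ωB97X-D/def2-TZVP//B3LYP-D3(BJ)/def2-SVP. Measured this way, the step costs a 37.5 kcal/mol barrier at ωB97X-D/def2-TZVP//B3LYP-D3(BJ)/def2-SVP in the gas phase, in free energy (low modes after Grimme, 1 atm), above the reactant at its lowest located minimum. The blind forecast of 30.0 kcal/mol for the barrier in free energy (low modes after Grimme, 1 atm) above the reactant at its lowest located minimum at ωB97X-D/def2-TZVP//B3LYP-D3(BJ)/def2-SVP in the gas phase came out 7.5 kcal/mol too low. And what comes back once the top is passed? Next comes a reaction energy of -28.0 kcal/mol at ωB97X-D/def2-TZVP//B3LYP-D3(BJ)/def2-SVP in the gas phase, in free energy (low modes after Grimme, 1 atm), between the reactant and the product, each at its lowest located minimum.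

Is the top a genuine saddle point, and what moves there? The optimised structure, of trans shape, has a single imaginary frequency of 497i cm-1. Of the stretching of the two forming bonds in the imaginary mode, C9-C8 makes up 57%.

Now the distances, one bond at a time. At the carbon bearing the methyl, the saddle point has C9-C8 measuring 2.26 Å at the transition state. The forecast of 2.40 Å for C9-C8 came out 0.14 Å too long, which counts as a hit. The other new bond shows C1-C3 measuring 2.17 Å. The forecast of 2.15 Å for C1-C3 came out 0.02 Å too short, which counts as a hit. C1-C3 at the transition state, 2.17 Å, is shorter than C9-C8, 2.26 Å. For scale, compare C9-C8 measuring 1.54 Å at the product end of the path and C1-C3 measuring 1.53 Å.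

How much bonding exists at that point? A second measure comes in here: the charges are IAO charges and the bond orders are of Wiberg's kind, in the IAO basis, at B3LYP-D3(BJ)/def2-SVP. What do the new bonds carry? The bond order of C9-C8 at the transition state, 0.37, and that of C1-C3, 0.37, are about the same. And the bonds of the old framework? Within the diene the calculation has a C5-C2 bond order of 1.32 at the transition state, a C9-C5 bond order of 1.43 and a C2-C1 bond order of 1.47. The alkene of the partner stands at a C8-C3 bond order of 1.47.

Does the change come in pieces? Along the path the bonds change in one stage, and along the path C9-C8 and C1-C3 change together. One question remains: where on the path does the saddle point lie? C9-C8 has made 38% of its change in bond order at the transition state, and C1-C3 has made 38% of its change in bond order. C1-C3 and C9-C8 are about equally far along at the transition state. The two forming bonds have made 38% of their change in bond order on average at the transition state. The blind forecast that the transition state would be central does not hold: the saddle point is early.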